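In `COC(OC)/[N:5]=[CH:7]/[N:4](C)[C:1](C)=O>>COC(OC)[N:5](/[CH:7]=[N:4]/C)[C:1](C)=O`, the reactant has an acetyl group on one nitrogen and a dimethoxymethyl group on the other. The step drawn here, read from left to right, is a 1,3-shift of an acyl group between the two nitrogens of an amidine.

What is the reactant? `COC(/[N:5]=[CH:7]/[N:4](C)[C:1](C)=O)OC` is built on the chain N5, C7, N4. N5 carries the dimethoxymethyl group, a carbon with one hydrogen and two methoxy groups, and is double-bonded to C7. C7 carries one hydrogen and is single-bonded to N4. N4 also carries a methyl group, and C1, the carbonyl carbon of the acetyl group, bears a methyl group of its own.

Which bonds change? C1 passes from N4 to N5: C1-N4 breaks, and C1-N5 forms. N4-C7 rises to a double bond, and C7-N5 drops to a single bond.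

What is the product? `C/[N:4]=[CH:7]/[N:5]([C:1](C)=O)C(OC)OC` has N5 bonded to three carbons: C1, C7 and the central carbon of the dimethoxymethyl group. N4 is bonded to its methyl group and to C7.

Every barrier here is an electronic energy at B3LYP-D3(BJ)/def2-SVP; nothing was optimised in a solvent model: the gas-phase geometries are kept, and the energy in such a model is computed on them as they are; a barrier is counted from the reactant at its lowest located minimum. This step's barrier stands at 39.0 kcal/mol in the gas phase and at 38.2 kcal/mol in a conductor-like polarizable continuum model of acetonitrile, and the shift is -0.8 kcal/mol. In the class as counted, 86 steps, eight of ten shifts lie from -3.8 kcal/mol to -0.8 kcal/mol, around a median of -2.1 kcal/mol; this step is one of the counted; it lies at the upper edge of that span. If a further step of this class is in question, the class's rule gives that step's barrier in the conductor-like model of acetonitrile as the one in the gas phase less 2.1 kcal/mol; the margin that goes with the estimate is 1.7 kcal/mol, the span's greatest distance from the median; the margin tells how well the one medium's barrier can stand in for the other's, nothing on the continuum model's accuracy; at 1.7 kcal/mol the margin is over half of the median's 2.1 kcal/mol: the rule says which way the barrier shifts rather than how far. With this step's own numbers the rule reads 39.0 kcal/mol less 2.1 kcal/mol, or 36.9 kcal/mol; in the conductor-like model of acetonitrile the calculation finds 38.2 kcal/mol, a distance of 1.3 kcal/mol, inside the margin; with nothing taken off the gap would be 0.8 kcal/mol: on this step the rule does worse than leaving the barrier as it is.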